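`O=[c:5]1[o:7][n:1][c:4](-[c:6]2ccccc2C(F)F)[o:9]1>>O=[C:5]=[O:7].FC(F)c1cccc[c:6]1[N:1]=[C:4]=[O:9]`

`O=[c:5]1[o:7][n:1][c:4](-[c:6]2ccccc2Br)[o:9]1>>O=[C:5]=[O:7].Brc1cccc[c:6]1[N:1]=[C:4]=[O:9]`

One class holds both reactions shown: taken from left to right as drawn, either one is a loss of carbon dioxide from a dioxazolone to an isocyanate (the Lossen type).

Common to the two reactions is a five-membered ring of two carbons, two oxygens and one nitrogen, which carries a benzene ring through one of its carbons. In the difluoromethyl member and in the bromo member alike, the left-hand side is one molecule and the right-hand side is two: carbon dioxide and an isocyanate that carries the benzene ring. In the five-membered ring, C5 bears the carbonyl oxygen outside the ring and is bonded to O7 and O9; O7 is bonded to N1, N1 to C4, and C4 to O9 and to C6, the benzene carbon.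

One bond forms: C6-N1, which joins the nitrogen to the benzene ring. Three bonds break: C6-C4, N1-O7 and C5-O9. C4-O9 rises to a double bond, and O7-C5 rises to a double bond. On the right-hand side, C5 and O7 belong to the carbon dioxide, while N1, C4 and O9 form the isocyanate chain on C6.

The one group that is changed is the substituent on the benzene ring: a difluoromethyl group in the difluoromethyl member, a bromine atom in the bromo member. On each side of each reaction it stands on the ring carbon next to C6. That places it next to an atom whose bonds change, and on none of those atoms itself.

A reaction energy is, for both members, the difference between the separate, relaxed molecules of the two sides, left-hand side subtracted from right-hand side; two reaction energies within 1.0 kcal/mol of each other are too close to call; otherwise the more negative one is named as the lower; in the solvent model no structure is relaxed again: reactants and products stand as optimised in the gas phase; the level B3LYP-D3(BJ)/def2-SVP and electronic energy are common to the four reaction energies.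

The difluoromethyl member has a reaction energy of -43.4 kcal/mol in the gas phase, the bromo member one of -46.3 kcal/mol; the bromo member's reaction energy is the lower of the two, by 2.9 kcal/mol.

For the reaction energy in a conductor-like polarizable continuum model of acetonitrile the calculation returns -42.6 kcal/mol for the difluoromethyl member and -44.5 kcal/mol for the bromo member, so that the bromo member lies 1.9 kcal/mol lower.

Run the bromo member's reaction forwards and the difluoromethyl member's backwards, on paper: the energy of that exchange is the bromo member's reaction energy less the difluoromethyl member's.

On going from the gas phase to the conductor-like model of acetonitrile the reaction energy of the difluoromethyl member shifts by +0.8 kcal/mol, the one of the bromo member by +1.8 kcal/mol; that takes the difference from -2.9 kcal/mol to -1.9 kcal/mol: a change of 1.0 kcal/mol.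

For 269 pairs from 190 reactions of the class, the median sizes are 1.1 kcal/mol for the shift of a reaction energy and 0.2 kcal/mol for the change of a difference; in eight pairs out of ten the change stays at 0.5 kcal/mol or less; for the 104 pairs that can be ranked in the gas phase, the ranking in the conductor-like model of acetonitrile is the same in 96, reversed in none and too close to call in 8; this pair is part of that count.

Looking ahead to the next pair of this class, the difference in the conductor-like model of acetonitrile can be put equal to the one in the gas phase, a rule that is off by 0.5 kcal/mol or less eight times out of ten; in 96 of the 104 ranked pairs the lower member stays the same; the 0.2 kcal/mol of a difference compares with 1.1 kcal/mol for a reaction energy on its own: at least double; what is measured is the change of medium, not the error of the continuum model.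

This pair: a change of 1.0 kcal/mol in the difference, outside the 0.5 kcal/mol that covers eight pairs in ten; the bromo member stays the lower member, in the gas phase and in the conductor-like model of acetonitrile.

How often such an estimate holds was counted on some computed cases of the class; for further cases it may hold less often.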